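`C1CC1[N+:5](=[CH2:1])[O-:6].C/[N:7]=[CH:9]/CC(F)(F)F`

The ring in which the bonds change holds five atoms: C1, N5 and O6 of the nitrone `C=[N+]([O-])C1CC1`, and N7 and C9 of the imine `C/N=C/CC(F)(F)F`. With these labels, the reaction as drawn is `C1CC1[N+:5](=[CH2:1])[O-:6].C/[N:7]=[CH:9]/CC(F)(F)F>>C[N:7]1[O:6][N:5](C2CC2)[CH2:1][C@@H:9]1CC(F)(F)F`. As drawn, from left to right, this step is a 1,3-dipolar cycloaddition of a nitrone to an imine. This way round is one of two ways in which these two partners could add; calculation alone does not settle which way such partners take in an experiment.

In the nitrone, C1 is a methylene end doubly bonded to N5. N5 carries the cyclopropyl group and a formal positive charge, and O6 carries a formal negative charge. In the imine, N7 bears a methyl group and is doubly bonded to C9, which bears the trifluoroethyl group. Two bonds form: C1-C9 joins the methylene end to the imine carbon, and O6-N7 joins the oxygen to the imine nitrogen. C1-N5 drops to a single bond, and C9-N7 drops to a single bond. The drawn product `C[N:7]1[O:6][N:5](C2CC2)[CH2:1][C@@H:9]1CC(F)(F)F` contains a ring of five atoms in which an oxygen stands between two nitrogens. In that product, N5 is bonded to C1, O6 and the cyclopropyl group, N7 is bonded to O6, C9 and the methyl group, and neither N5 nor O6 bears a formal charge. The calculated path runs through an endo transition state: the methyl group on N7 points to the side of N5, the middle atom of the dipole.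

Unless something else is named, an energy here is an electronic energy at B3LYP-D3(BJ)/def2-SVP in the gas phase and a barrier is counted from the complex of the two partners. Bond orders are Wiberg bond orders in the IAO basis. The pairs of atoms to look at are C1 with C9 and O6 with N7. Once 49% of the stretch of the path in which the bonds change lies behind, the electronic energy at B3LYP-D3(BJ)/def2-SVP in the gas phase has come to 26.6 kcal/mol above the complex of the two partners; C1-C9 measures 1.96 Å (bond order 0.48), O6-N7 measures 2.23 Å (0.29).

Where does the transition state lie on this stretch? 52% of the stretch of the path in which the bonds change lies before the transition state. How far have the two forming bonds come in bond order at that saddle point? The two forming bonds have made 46% of their change in bond order at the transition state, on average: by that measure (under 40% early, over 60% late) it is central; where it lies on the way, in per cent of the stretch, is another measure. How high is the saddle point? The calculation gives a barrier of 26.8 kcal/mol above the complex of the two partners, in electronic energy at B3LYP-D3(BJ)/def2-SVP in the gas phase. Beside it stands a barrier of 30.6 kcal/mol above the complex of the two partners, in electronic energy at ωB97M-V/def2-TZVP//B3LYP-D3(BJ)/def2-SVP in the gas phase.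

Further along the path, the pairs to read again are C1 with C9 and O6 with N7. Once 98% of the stretch of the path in which the bonds change lies behind, the electronic energy at B3LYP-D3(BJ)/def2-SVP in the gas phase has come to 14.6 kcal/mol above the complex of the two partners; C1-C9 measures 1.57 Å (bond order 0.94), O6-N7 measures 1.60 Å (0.82). At 98% of that stretch the path is not yet at its end: the energy there lies 4.5 kcal/mol above the minimum at the product end of the path. The step comes with a 10.1 kcal/mol reaction energy between the minima at the two ends of the path, in electronic energy at B3LYP-D3(BJ)/def2-SVP in the gas phase.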